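What can be read off the drawing before any energy is known? The reaction is `Br[C:4]([CH:7]=[CH2:2])=[CH2:8].N#Cc1cccc(C[CH:1]=[O:3])c1>>N#Cc1cccc(C[C@@H:1]2[CH2:2][CH:7]=[C:4](Br)[CH2:8][O:3]2)c1`. The aldehyde `N#Cc1cccc(C[CH:1]=[O:3])c1` has a methylene on its carbonyl carbon C1, and a 3-cyanophenyl ring stands on that methylene. In the benzyl member the aldehyde is `[O:3]=[CH:1]CCc1ccccc1`: again a methylene on C1, now bearing a benzyl group. The diene `[CH2:2]=[CH:7][C:4](=[CH2:8])Br` carries bromine on C4, and its two ends are C2 and C8. Two bonds form, C2-C1 and C8-O3. The group that differs therefore stands next to C1, on no atom that gains a bond.

Can so remote a change matter? The forecaster reasoned that the cyano group would pull on C1 through the bonds. It expected this pull to make C1 a somewhat better acceptor. It thought the phenyl ring of the benzyl member would exert almost no such effect. It expected the aldehyde with the better acceptor carbon to have the lower barrier. It also expected distance to attenuate the effect on the gap.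

The setting, unless another is named: electronic energy, ωB97M-V/def2-TZVP//B3LYP-D3(BJ)/def2-SVP, the gas phase, with a barrier measured from the separated molecules. On the order of the two members, the blind forecast that the 3-cyanophenyl member would have the lower barrier holds: the barrier in electronic energy above the separated molecules at ωB97M-V/def2-TZVP//B3LYP-D3(BJ)/def2-SVP in the gas phase for the benzyl member, 28.2 kcal/mol, is higher than that for the 3-cyanophenyl member, 24.0 kcal/mol. The blind forecast of 1.2 kcal/mol for the gap by which the 3-cyanophenyl member would lie below the other, both barriers taken in electronic energy above the separated molecules at ωB97M-V/def2-TZVP//B3LYP-D3(BJ)/def2-SVP in the gas phase, came out 3.0 kcal/mol too small.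

What, then, does the change do to the barrier itself? The barrier in electronic energy above the separated molecules at ωB97M-V/def2-TZVP//B3LYP-D3(BJ)/def2-SVP in the gas phase of the 3-cyanophenyl member lies 4.2 kcal/mol below that of the benzyl member.

Does anything at the two transition states differ? The charges are IAO charges and the bond orders are of Wiberg's kind, in the IAO basis, at B3LYP-D3(BJ)/def2-SVP. In both members the reacting atoms form a ring of six atoms, endo. Where on the path does each saddle point stand? The transition state is central in both members. The group that differs stands nearest C1, and C1 takes its new bond from C2. The next bond to ask about is C8-O3, at the carbonyl oxygen. The two members are about the same in the share of its change in bond order that C2-C1 has made, the share of its change in bond order that C8-O3 has made, the charge on C2, the charge on C8 and the charge on C1, all at the transition state.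

That leaves the oxygen itself. The charge on O3 at the transition state of the benzyl member, -0.42 e, is more positive than that at the transition state of the 3-cyanophenyl member, -0.45 e.

And where does the step end? The reaction energy in electronic energy between the separate, relaxed molecules of the two sides at ωB97M-V/def2-TZVP//B3LYP-D3(BJ)/def2-SVP in the gas phase for the benzyl member, -29.7 kcal/mol, and that for the 3-cyanophenyl member, -30.3 kcal/mol, are about the same.

A sceptic still asks what the geometry's own level gives. The barrier in electronic energy above the separated molecules at B3LYP-D3(BJ)/def2-SVP in the gas phase for the 3-cyanophenyl member, 17.1 kcal/mol, is lower than that for the benzyl member, 22.2 kcal/mol.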